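Start with the drawing of the reactant, `O=[C:3]1C[C@H]2[NH:5][C@H:4]21`. C3 is a ketone carbon: it carries the doubly bonded oxygen, a methylene group on one side and C4 on the other. C4 is a ring carbon of a three-membered ring whose other members are N5 and the neighbouring methine carbon. N5 carries one hydrogen. C3 and N5 are both attached to C4 and are not bonded to each other.

In the product, `O=[C:3]1C[C@H]2[NH+:5]1[CH-:4]2`, the ketone carbon has changed partners. C3-N5 forms and C3-C4 breaks. The three reacting atoms, C3, C4 and N5, make up a ring of three at the transition state. As drawn, N5 ends with a positive formal charge, and C4 ends with a negative formal charge. The oxygen stays doubly bonded to C3 on both sides of the arrow.

What would one expect from these drawings alone? The forecaster reasoned that the lone pair on N5 would act as the nucleophile, since N5 was thought to be held close to C3 through their shared neighbour C4. It reasoned that this donation could start while the carbon-carbon bond was still intact, so it expected C3-N5 to change before C3-C4. The forecaster thought the carbonyl group would take up charge on the way and would be restored in the product, so it expected a smooth path in one stage. The forecaster argued that a charge-separated product without any delocalising group on the carbanion should lie high above the neutral reactant in the gas phase. It therefore expected a late transition state and a high barrier.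

Now walk along the path. Two conventions are needed: barriers are counted from the minimum at the reactant end of the path; unless something else is named they are given in electronic energy, in the gas phase, at B3LYP-D3(BJ)/def2-SVP, and bond orders are Wiberg bond orders in the IAO basis.

The place to look at the start is the gap between the ketone carbon and the nitrogen, set against the carbon-carbon bond that has to go: at 1% of the stretch of the path in which the bonds change the electronic energy at B3LYP-D3(BJ)/def2-SVP in the gas phase is 9.8 kcal/mol above the minimum at the reactant end of the path, with C3-N5 at 2.14 Å (bond order 0.07), C3-C4 at 1.55 Å (0.91).

Next, look at the same two contacts at the top of the path. Where is that top? In the calculation, the transition state comes at 61% of the stretch of the path in which the bonds change. The calculation finds that at 61% of the stretch of the path in which the bonds change the electronic energy at B3LYP-D3(BJ)/def2-SVP in the gas phase is 51.7 kcal/mol above the minimum at the reactant end of the path, with C3-N5 at 1.58 Å (bond order 0.70), C3-C4 at 1.99 Å (0.40).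

On the position of that point: the blind forecast that the transition state would be late holds: judged by how far the bond changes have come, the transition state is late.

Do the two bonds trade places in one go? On the course of the path: the forecast that the path would run in one stage holds: along the path the bonds change in one stage.

For the sequence, the midpoints of the two bond changes are what to consult. The calculation finds that C3-N5 is half changed at 46% of the stretch of the path in which the bonds change, and that C3-C4 is half changed at 55% of that stretch. On the sequence: the blind forecast that C3-N5 would change before C3-C4 along the path has the numbers leaning in its favour: they put C3-N5 ahead, though not by enough on every measure for a firm call.

That leaves the height of the climb. The calculation gives a barrier of 51.7 kcal/mol in electronic energy above the minimum at the reactant end of the path at B3LYP-D3(BJ)/def2-SVP in the gas phase. With energies taken on the same geometries, the calculation gives a barrier of 52.8 kcal/mol in electronic energy above the minimum at the reactant end of the path at ωB97M-V/def2-TZVP//B3LYP-D3(BJ)/def2-SVP in the gas phase. On the height: the blind forecast of 40.0 kcal/mol for the barrier in electronic energy above the minimum at the reactant end of the path at B3LYP-D3(BJ)/def2-SVP in the gas phase came out 11.7 kcal/mol too low.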